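How high is the barrier of the step drawn here, and what margin belongs to a further step of its class? In `[N-:9]=[N+:5]=[O:8].CC(C)(C)[CH:2]=[CH2:7]>>CC(C)(C)[C@H:2]1[O:8][N:5]=[N:9][CH2:7]1`, a tert-butyl group and one hydrogen sit on the alkene carbon C2, and its neighbour C7 is a methylene end with two hydrogens. As drawn, from left to right, this step is a 1,3-dipolar cycloaddition of nitrous oxide to an alkene. Nitrous oxide is drawn as a chain of three atoms with two double bonds: N9 at one end carries the negative formal charge, the central N5 carries the positive one, and O8 stands at the other end. Two bonds form: O8-C2 joins the oxygen end to the carbon with the tert-butyl group, and N9-C7 joins the nitrogen end to the methylene carbon. O8-N5 drops to a single bond, and C2-C7 drops to a single bond. At the saddle point the reacting atoms form a ring of five atoms. The product is a neutral five-membered ring in which C2 bears the tert-butyl group, one hydrogen and O8, and C7 is a ring methylene bonded to N9. Measured from the separated molecules, the two barriers share one level, B3LYP-D3(BJ)/def2-SVP, which also gave geometries and harmonic frequencies; each gas counts as ideal, 1 atm, 298.15 K; in this class two molecules meet at the saddle point. A free energy of activation holds more than the electronic barrier: the changes in zero-point energy and thermal enthalpy, and the entropy change times minus the temperature. For this step the calculation gives 21.6 kcal/mol in electronic energy and 33.7 kcal/mol in free energy: its correction is +12.1 kcal/mol. Two molecules become one unit at the saddle point, so free motion turns into vibration: the entropy term alone comes to +11.8 kcal/mol. Among 284 steps of this class the correction runs from +11.7 kcal/mol to +12.7 kcal/mol in four cases of five, with +12.1 kcal/mol as its median; the step told here lies inside that range. With 12.1 kcal/mol added, the electronic barrier met the barrier in free energy within 0.6 kcal/mol in at least four of five counted steps; the same serves for a further step of the class. For this step the sum is 33.7 kcal/mol, the computed barrier 33.7 kcal/mol: a gap of 0.0 kcal/mol, inside the margin.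

How often such an estimate holds was counted on some computed cases of the class; for further cases it may hold less often.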